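Notes on the two ways this pair can close a ring. Start with the drawing of `C[C:7](=[O:3])[C:2](c1cccnc1)=[C:6]=[O:9]`. C7 carries a methyl group and the acyl oxygen O3. C2, right next to it, carries the pyridyl ring and is double-bonded to the ketene carbon C6, which ends in O9. The other molecule is `C[C:1]#[CH:5]`: C1 bears the methyl group, and C5 is the terminal alkyne carbon with its one hydrogen. The reacting ends of the ketene molecule are O3 and C6, with C7 and C2 between them.

The alkyne can join those ends in two ways, and each way forms two new bonds. On the path named substituted carbon at ketene carbon, O3-C5 and C6-C1 form, giving `C[c:7]1[o:3][cH:5][c:1](C)[c:6](=[O:9])[c:2]1-c1cccnc1`. On the path named substituted carbon at acyl oxygen, O3-C1 and C6-C5 form, giving `C[c:1]1[cH:5][c:6](=[O:9])[c:2](-c2cccnc2)[c:7](C)[o:3]1`. In the drawn products, the methyl group from the alkyne sits next to C6 in one and next to O3 in the other.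

The forecaster reasoned that C6 would be the electrophilic end of the ketene molecule. It reasoned that O3 would be the nucleophilic end. C5 should be the more nucleophilic alkyne carbon, and C1 should best carry any positive character. The forecaster argued that C5 would seek out C6, and that O3 would quench the charge left on C1. The forecaster mistakenly thought that the methyl group on C1 would press against the pyridyl group if C1 bonded to C6; in fact the C6 carbonyl would lie between the two groups. The forecaster expected that the substituted carbon at acyl oxygen path would have the lower barrier. It guessed a size for the gap too.

Barriers are counted from the separated molecules; unless something else is named they are given in electronic energy, in the gas phase, at ωB97M-V/def2-TZVP//B3LYP-D3(BJ)/def2-SVP. On the ordering of the two barriers, the blind forecast that the substituted carbon at acyl oxygen path would have the lower barrier holds: the barrier in electronic energy above the separated molecules at ωB97M-V/def2-TZVP//B3LYP-D3(BJ)/def2-SVP in the gas phase on the substituted carbon at acyl oxygen path, 20.4 kcal/mol, is lower than that on the substituted carbon at ketene carbon path, 25.1 kcal/mol. The blind forecast of 3.5 kcal/mol for the gap by which the substituted carbon at acyl oxygen path would lie below the other, both barriers taken in electronic energy above the separated molecules at ωB97M-V/def2-TZVP//B3LYP-D3(BJ)/def2-SVP in the gas phase, came out 1.2 kcal/mol too small, which counts as a hit.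

Now the geometry at each saddle point. Bond orders are Wiberg bond orders in the IAO basis, at B3LYP-D3(BJ)/def2-SVP. Taking the path with C1 on C6, the optimised structure has lengths of 2.19 Å for O3-C5 and 2.06 Å for C6-C1 at the transition state of the substituted carbon at ketene carbon path. O3-C5 has covered 17% of the way to its product bond order, and C6-C1 has covered 33% of the way to its product bond order. Turning to the path with C1 on O3, the saddle point has lengths of 2.37 Å for O3-C1 and 1.97 Å for C6-C5 at the transition state of the substituted carbon at acyl oxygen path. O3-C1 has covered 9% of the way to its product bond order, and C6-C5 has covered 36% of the way to its product bond order.

Back to the barriers, with both saddle points in view: the barrier in electronic energy above the separated molecules at ωB97M-V/def2-TZVP//B3LYP-D3(BJ)/def2-SVP in the gas phase of the substituted carbon at acyl oxygen path lies 4.7 kcal/mol below that of the substituted carbon at ketene carbon path. The substituted carbon at acyl oxygen path is favoured over the substituted carbon at ketene carbon path, of the paths computed.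

Within each saddle point, the two new bonds can be set against each other. At the transition state of the substituted carbon at ketene carbon path, C6-C1 is further along than O3-C5. At the transition state of the substituted carbon at acyl oxygen path, O3-C1 is less advanced than C6-C5. As for the position of the saddle points along the reaction, the transition state is early in both paths.

Turning to the products, the reaction energy in electronic energy between the separate, relaxed molecules of the two sides at ωB97M-V/def2-TZVP//B3LYP-D3(BJ)/def2-SVP in the gas phase on the substituted carbon at ketene carbon path, -58.4 kcal/mol, is higher than that on the substituted carbon at acyl oxygen path, -60.5 kcal/mol. One last comparison of the two saddle points: the barrier in electronic energy above the separated molecules at B3LYP-D3(BJ)/def2-SVP in the gas phase on the substituted carbon at ketene carbon path, 18.7 kcal/mol, is higher than that on the substituted carbon at acyl oxygen path, 14.4 kcal/mol.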